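`C[S@@:1](=[O:2])[C:4](C)(C)[CH2:7]C(F)(F)F`

The reacting centre is a sulfur, S1, that carries a methyl group and the oxygen O2 and is joined to C4. S1 is drawn with a defined configuration in the reactant. C4 itself bears two methyl groups, and next to it stands C7, a methylene carbon with the trifluoromethyl group on it. H7 is one of the two hydrogens on C7. In the reactant, O2 is bonded to S1 alone and carries no hydrogen. C4 carries no hydrogen either, and H7 stands on C7, so the hydrogen that reaches O2 comes from the carbon one atom beyond C4. The step as drawn is `C[S@@:1](=[O:2])[C:4](C)(C)[CH2:7]C(F)(F)F>>C[S:1][OH:2].C[C:4](C)=[CH:7]C(F)(F)F`.

As drawn, from left to right, this step is a sulfoxide syn elimination.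

In the drawing, H7-O2 forms, H7-C7 breaks and C4-S1 breaks, S1-O2 drops to a single bond, and C7-C4 rises to a double bond. The drawn products are two: S1 keeps its methyl group and O2, now with the former H7 on it, in `CSO`; C4 and C7 stay in `C[C:4](C)=[CH:7]C(F)(F)F`, with both methyl groups on C4 and the trifluoromethyl group on C7.

To follow these bonds along the path, two conventions are needed. By bond order is meant the Wiberg bond order in the IAO basis. Unless something else is named, barriers are counted from the minimum at the reactant end of the path and given in electronic energy, in the gas phase, at B3LYP-D3(BJ)/def2-SVP.

The bonds to look at are H7-O2, H7-C7 and C4-S1. 25% of the way along the stretch of the path in which the bonds change, the electronic energy at B3LYP-D3(BJ)/def2-SVP in the gas phase lies 10.9 kcal/mol above the minimum at the reactant end of the path; H7-O2 measures 1.64 Å (bond order 0.14), H7-C7 measures 1.13 Å (0.77), C4-S1 measures 2.28 Å (0.61).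

Where on the path does the transition state lie? In the calculation, the transition state lies at 44% of the stretch of the path in which the bonds change. What lengths do the three bonds have at that point? 44% of the way along the stretch of the path in which the bonds change, the electronic energy at B3LYP-D3(BJ)/def2-SVP in the gas phase lies 18.1 kcal/mol above the minimum at the reactant end of the path; H7-O2 measures 1.24 Å (bond order 0.44), H7-C7 measures 1.37 Å (0.44), C4-S1 measures 2.42 Å (0.41). In the calculation the climb to it comes out as an 18.1 kcal/mol barrier at B3LYP-D3(BJ)/def2-SVP in the gas phase, in electronic energy, above the minimum at the reactant end of the path. Beside it stands a 29.3 kcal/mol barrier at ωB97M-V/def2-TZVP//B3LYP-D3(BJ)/def2-SVP in the gas phase, in electronic energy, above the minimum at the reactant end of the path. The path has a single stage.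

Do the two bonds at H7 change together or one after the other? Along the path H7-C7 and H7-O2 change together. How far have the three bonds come at the transition state? At the transition state the three forming and breaking bonds stand, on average, at 50% of their change in bond order; under 40% counts as early and over 60% as late, so it is central; the per cent of the stretch measures something else, the place on the way. By what point of the path has C4-S1 made half of its change? C4-S1 has made half of its change by 45% of the stretch of the path in which the bonds change.

Then the eye returns to H7 and to C4-S1, the bond that joins S1 to C4. 74% of the way along the stretch of the path in which the bonds change, the electronic energy at B3LYP-D3(BJ)/def2-SVP in the gas phase lies 8.9 kcal/mol above the minimum at the reactant end of the path; H7-O2 measures 1.00 Å (bond order 0.76), H7-C7 measures 1.82 Å (0.10), C4-S1 measures 2.68 Å (0.13).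

At 74% of that stretch the path is not yet at its end: the energy there lies 6.9 kcal/mol above the minimum at the product end of the path. The step has a 2.0 kcal/mol reaction energy at B3LYP-D3(BJ)/def2-SVP in the gas phase, in electronic energy, between the minima at the two ends of the path. The def2-SVP basis is too small for the bonds of oxidised sulfur. This step's reaction energy is better taken from ωB97M-V/def2-TZVP, which on the same geometries gives +10.2 kcal/mol.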